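`C/[N:3]=[CH:7]\[C:5](C)=[C:4](/C)N`

One bond has to be made, C4-N3, and no bond is broken outright. In the open-chain reactant `C/[N:3]=[CH:7]\[C:5](C)=[C:4](/C)N` the imine nitrogen N3 is doubly bonded to C7, C7 is singly bonded to C5, and C5 is doubly bonded to C4, the carbon that bears a methyl group and the amino group. N3 and C4 are the two ends of this chain of four atoms. When C4-N3 closes, the product `C[N:3]1[CH:7]=[C:5](C)[C:4]1(C)N` is a ring of four atoms as drawn. The remaining bonds of the chain are redistributed in the same step. C4-C5 drops to a single bond. C5-C7 rises to a double bond. C7-N3 drops to a single bond. C4 ends with four single bonds: to N3, to C5, to its methyl group and to the amino group. N3 keeps its methyl group and is now bonded to both C7 and C4. At the saddle point the reacting atoms N3, C7, C5 and C4 form a ring of four atoms.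

The saddle point and the minima on both sides of it were optimised at B3LYP-D3(BJ)/def2-SVP, and every other level enters as a single point on those structures. How high is the barrier to this ring closure, and by how much does the number differ when the level is exchanged? A convention comes before any energy: barriers are counted from the minimum at the reactant end of the path; unless something else is named they are given in electronic energy, in the gas phase, at B3LYP-D3(BJ)/def2-SVP.

The shifts are taken level by level, beginning with the level that keeps the basis set of the optimisation. For this ring closure, set against B3LYP-D3(BJ)/def2-SVP, B3LYP/def2-SVP//B3LYP-D3(BJ)/def2-SVP moves the barrier, counted from the minimum at the reactant end of the path, by 0.3 kcal/mol, which counts as about the same, both in electronic energy in the gas phase. Next comes a level with another basis set: set against B3LYP-D3(BJ)/def2-SVP, M06-2X/def2-TZVP//B3LYP-D3(BJ)/def2-SVP raises the barrier, counted from the minimum at the reactant end of the path, by 4.5 kcal/mol, both in electronic energy in the gas phase. For the remaining level, set against B3LYP-D3(BJ)/def2-SVP, ωB97M-V/def2-TZVP//B3LYP-D3(BJ)/def2-SVP raises the barrier, counted from the minimum at the reactant end of the path, by 2.4 kcal/mol, both in electronic energy in the gas phase.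

The barriers themselves come in the same order. For the closure of C4-N3 the calculation gives a 44.2 kcal/mol barrier in electronic energy above the minimum at the reactant end of the path at B3LYP-D3(BJ)/def2-SVP in the gas phase. The single point with the same basis set yields a 44.5 kcal/mol barrier in electronic energy above the minimum at the reactant end of the path at B3LYP/def2-SVP//B3LYP-D3(BJ)/def2-SVP in the gas phase. The next level assigns the step a 48.7 kcal/mol barrier in electronic energy above the minimum at the reactant end of the path at M06-2X/def2-TZVP//B3LYP-D3(BJ)/def2-SVP in the gas phase. The remaining single point returns a 46.6 kcal/mol barrier in electronic energy above the minimum at the reactant end of the path at ωB97M-V/def2-TZVP//B3LYP-D3(BJ)/def2-SVP in the gas phase.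

What does the ring cost once it is closed? The optimisation level gives a reaction energy of 16.6 kcal/mol in electronic energy between the minima at the two ends of the path at B3LYP-D3(BJ)/def2-SVP in the gas phase. Its partner in basis set has a reaction energy of 16.1 kcal/mol in electronic energy between the minima at the two ends of the path at B3LYP/def2-SVP//B3LYP-D3(BJ)/def2-SVP in the gas phase. Then comes a reaction energy of 16.1 kcal/mol in electronic energy between the minima at the two ends of the path at M06-2X/def2-TZVP//B3LYP-D3(BJ)/def2-SVP in the gas phase. The series closes with a reaction energy of 14.3 kcal/mol in electronic energy between the minima at the two ends of the path at ωB97M-V/def2-TZVP//B3LYP-D3(BJ)/def2-SVP in the gas phase.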